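`CC(C)C[C:9]1=[C:2](Cl)[CH2:8][N:6]=[N:1][CH2:4]1`

A chlorine sits on C2 and an isobutyl group on C9 in `CC(C)C[C:9]1=[C:2](Cl)[CH2:8][N:6]=[N:1][CH2:4]1`, and these two carbons are joined by the double bond of the ring. Next to them stand two methylene groups: C8 beside C2, and C4 beside C9. Each methylene is bonded to one nitrogen, C8 to N6 and C4 to N1, and the two nitrogens are joined by a double bond and carry no group. The ring as drawn has six atoms.

What happens to this ring? The reaction as drawn is `CC(C)C[C:9]1=[C:2](Cl)[CH2:8][N:6]=[N:1][CH2:4]1>>CC(C)C[C:9]([C:2](Cl)=[CH2:8])=[CH2:4].[N:6]#[N:1]`. Two molecules stand on the right: the nitrogens leave as dinitrogen, and the four carbons stay behind as an open chain.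

Which bonds must break? C8-N6 breaks and C4-N1 breaks, so two bonds break, and each of them links a methylene carbon to a nitrogen. No bond forms between atoms that were apart on the left. The two broken bonds are the only links between the nitrogens and the carbon chain, so the ring opens and the two fragments separate in this one step.

What becomes of the bonds that remain? C8-C2 rises to a double bond, and C9-C4 rises to a double bond. C2-C9 drops to a single bond. N1-N6 rises to a triple bond.

What does the carbon fragment look like then? The chain C8, C2, C9, C4 is a diene, with C8 and C4 as its two methylene ends. The chlorine is still on C2 and the isobutyl group is still on C9, and no bond inside the isobutyl group changes. No hydrogen moves between atoms.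

How high is the barrier to this loss of dinitrogen?

Energies are electronic, at B3LYP-D3(BJ)/def2-SVP; the barrier is counted from the minimum at the reactant end of the path; each number in a solvent rests on single points at the gas-phase geometries and is set against the gas phase; 0.5 kcal/mol or less counts as about the same. For this ring opening the calculation finds a barrier of 10.9 kcal/mol in the gas phase. For acetonitrile, the conductor-like model raises the barrier by 1.9 kcal/mol; SMD raises it by 2.7 kcal/mol. For toluene, the conductor-like model raises the barrier by 1.1 kcal/mol; SMD raises it by 1.6 kcal/mol. Acetonitrile leaves the barrier 0.8 kcal/mol above where toluene leaves it, both in the conductor-like model.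

The charges are IAO charges. The labelled atoms are the ring atoms as drawn, C2, C4, C8, C9, N1 and N6: at them C8-N6 and C4-N1 break, C8-C2 and C9-C4 rise to double bonds, C2-C9 drops to a single bond and N1-N6 rises to a triple bond. Signs aside, the labelled atoms bear about as much charge at the transition state as at the reactant end of the path. In every 100 steps computed alike whose labelled atoms bear about as much charge, signs aside, at the transition state, acetonitrile in the conductor-like model lowers the barrier in 51, raises it in 16 and leaves it about the same in 33: this step belongs to the 16 with the higher barrier; in SMD acetonitrile raises this step's barrier.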